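I start from the drawing: `O=c1o[cH:4][cH:6][cH:2][cH:7]1.c1ccc(C[CH:1]=[CH2:5])cc1>>O=C1O[C@@H:4]2[CH:6]=[CH:2][C@H:7]1[CH2:5][C@@H:1]2Cc1ccccc1`. C4 is bonded to the ring oxygen. C7 is bonded to the carbonyl carbon. So both reacting ring carbons stand next to the ester link of the ring, one on its oxygen side and one on its carbonyl side. C6 and C2 lie between them and carry only hydrogen. On the other molecule, C1 carries the benzyl group and C5 is a bare methylene end.

Now the bonds. C7-C5 forms. C4-C1 forms. That makes two new bonds between the partners. C5-C1, C4-C6 and C2-C7 drop to single bonds. C2-C6 rises to a double bond. In the product, C4 and C7 are joined by three bridges: the ester link, C6 and C2, and C1 and C5.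

The step drawn here, read from left to right, is a Diels-Alder reaction of a 2-pyrone with an alkene.

The saddle point and the minima on both sides were optimised at B3LYP-D3(BJ)/def2-SVP. Every other level I use is a single point on those geometries. How high is the barrier at the geometry's own level? What does each other level give for this saddle point? And what does each give for the reaction energy?

I fix the convention now: the level is B3LYP-D3(BJ)/def2-SVP in the gas phase, the energies are given in electronic energy and a barrier is counted from the separated molecules, unless something else is named. The geometry's own level comes out with a barrier that comes to 15.6 kcal/mol above the separated molecules, in electronic energy at B3LYP-D3(BJ)/def2-SVP in the gas phase. For the whole step I note a reaction energy of -28.3 kcal/mol between the separate, relaxed molecules of the two sides, in electronic energy at B3LYP-D3(BJ)/def2-SVP in the gas phase.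

I keep those two numbers as my reference and change one thing. The functional stays, and the basis set changes. The saddle point now stands at a barrier that comes to 19.6 kcal/mol above the separated molecules, in electronic energy at B3LYP-D3(BJ)/def2-TZVP//B3LYP-D3(BJ)/def2-SVP in the gas phase. The step as a whole comes with a reaction energy of -21.5 kcal/mol between the separate, relaxed molecules of the two sides, in electronic energy at B3LYP-D3(BJ)/def2-TZVP//B3LYP-D3(BJ)/def2-SVP in the gas phase. Set against B3LYP-D3(BJ)/def2-SVP, B3LYP-D3(BJ)/def2-TZVP//B3LYP-D3(BJ)/def2-SVP raises the barrier, counted from the separated molecules, by 4.0 kcal/mol; both barriers are in electronic energy in the gas phase.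

Next I change functional and basis set at once, and M06-2X/6-311+G(d,p) is the level I take. The saddle point now stands at a barrier that comes to 17.4 kcal/mol above the separated molecules, in electronic energy at M06-2X/6-311+G(d,p)//B3LYP-D3(BJ)/def2-SVP in the gas phase. For the whole step I note a reaction energy of -32.0 kcal/mol between the separate, relaxed molecules of the two sides, in electronic energy at M06-2X/6-311+G(d,p)//B3LYP-D3(BJ)/def2-SVP in the gas phase. Set against B3LYP-D3(BJ)/def2-SVP, M06-2X/6-311+G(d,p)//B3LYP-D3(BJ)/def2-SVP raises the barrier, counted from the separated molecules, by 1.8 kcal/mol; both barriers are in electronic energy in the gas phase.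

One level remains, ωB97M-V/def2-TZVP. It brings a third functional. The saddle point stands at a barrier that comes to 20.1 kcal/mol above the separated molecules, in electronic energy at ωB97M-V/def2-TZVP//B3LYP-D3(BJ)/def2-SVP in the gas phase. The step as a whole comes with a reaction energy of -32.5 kcal/mol between the separate, relaxed molecules of the two sides, in electronic energy at ωB97M-V/def2-TZVP//B3LYP-D3(BJ)/def2-SVP in the gas phase. Set against B3LYP-D3(BJ)/def2-SVP, ωB97M-V/def2-TZVP//B3LYP-D3(BJ)/def2-SVP raises the barrier, counted from the separated molecules, by 4.5 kcal/mol; both barriers are in electronic energy in the gas phase.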